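Start with what sits on the reacting atoms. In the diene `[CH2:3]=[C:1](C)[C:2](=[CH2:5])F`, C1 carries a methyl group and C2 carries a fluorine, while C3 and C5 are bare methylene ends. In the aldehyde `CCOC(=O)C[CH:8]=[O:9]`, the carbonyl carbon C8 is joined to a methylene group that carries the ester group, and O9 is the carbonyl oxygen. Now write the step out: `C[C:1](=[CH2:3])[C:2](F)=[CH2:5].CCOC(=O)C[CH:8]=[O:9]>>CCOC(=O)C[C@@H:8]1[CH2:5][C:2](F)=[C:1](C)[CH2:3][O:9]1`.

The step drawn here, read from left to right, is a hetero-Diels-Alder reaction of a diene with a heterodienophile.

What has to change? C5-C8 forms and C3-O9 forms, closing a ring of six atoms. And the bonds already there? C2-C1 rises to a double bond. C5-C2 drops to a single bond, C1-C3 drops to a single bond, and C8-O9 drops to a single bond.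

So what barrier should you look for? The forecaster reasoned that the barrier would carry the cost of bringing the conjugated diene into a planar cis arrangement and of pyramidalizing the carbonyl carbon. The forecaster expected the ester group one carbon away to make the aldehyde more electrophilic and to lower that cost somewhat. And where should the step end? The forecaster reasoned that pi bonds would be traded for a new carbon-carbon single bond and a carbon-oxygen single bond. It expected a clearly downhill step, and it reasoned that the strong carbonyl pi bond would keep the step less downhill than an all-carbon case.

One convention before any energy: energies are given in electronic energy at ωB97M-V/def2-TZVP//B3LYP-D3(BJ)/def2-SVP in the gas phase and a barrier is counted from the separated molecules, unless something else is named. For this saddle point the calculation arrives at a barrier that comes to 22.1 kcal/mol in electronic energy above the separated molecules at ωB97M-V/def2-TZVP//B3LYP-D3(BJ)/def2-SVP in the gas phase. The blind forecast of 25.0 kcal/mol for the barrier in electronic energy above the separated molecules at ωB97M-V/def2-TZVP//B3LYP-D3(BJ)/def2-SVP in the gas phase lies 2.9 kcal/mol over the calculated value.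

How far does the barrier of one saddle point move with the method? Look across the levels: with the saddle point and the minima on both sides kept as optimised at B3LYP-D3(BJ)/def2-SVP, the barrier in electronic energy above the separated molecules in the gas phase comes to 15.5 kcal/mol at B3LYP-D3(BJ)/def2-SVP, 22.5 kcal/mol at B3LYP/6-31G(d), 20.4 kcal/mol at B3LYP-D3(BJ)/def2-TZVP, 17.2 kcal/mol at PBE0-D3(BJ)/def2-TZVP and 22.1 kcal/mol at ωB97M-V/def2-TZVP. What does each move away from the geometry's own level do to that barrier? Going from B3LYP-D3(BJ)/def2-SVP to B3LYP/6-31G(d)//B3LYP-D3(BJ)/def2-SVP, in electronic energy in the gas phase, raises the barrier, counted from the separated molecules, by 7.0 kcal/mol. Next, going from B3LYP-D3(BJ)/def2-SVP to B3LYP-D3(BJ)/def2-TZVP//B3LYP-D3(BJ)/def2-SVP, in electronic energy in the gas phase, raises the barrier, counted from the separated molecules, by 4.9 kcal/mol. Last, going from B3LYP-D3(BJ)/def2-SVP to PBE0-D3(BJ)/def2-TZVP//B3LYP-D3(BJ)/def2-SVP, in electronic energy in the gas phase, raises the barrier, counted from the separated molecules, by 1.7 kcal/mol.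

Where does the step lead? The path has a -25.9 kcal/mol reaction energy in electronic energy between the minima at the two ends of the path at ωB97M-V/def2-TZVP//B3LYP-D3(BJ)/def2-SVP in the gas phase. It also has a -24.0 kcal/mol reaction energy in electronic energy between the minima at the two ends of the path at B3LYP-D3(BJ)/def2-SVP in the gas phase. The two sides show a -29.4 kcal/mol reaction energy in electronic energy between the separate, relaxed molecules of the two sides at ωB97M-V/def2-TZVP//B3LYP-D3(BJ)/def2-SVP in the gas phase. The blind forecast of -21.0 kcal/mol for the reaction energy in electronic energy between the separate, relaxed molecules of the two sides at ωB97M-V/def2-TZVP//B3LYP-D3(BJ)/def2-SVP in the gas phase lies 8.4 kcal/mol over the calculated value.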